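Let us put the whole step on the board: `N#CC[N:8]=[N+:1]=[N-:6].COC[C:5](C)=[CH2:4]>>COC[C@:5]1(C)[N:8](CC#N)[N:1]=[N:6][CH2:4]1`. As drawn, an azide chain of three nitrogens carrying a cyanomethyl group meets a terminal alkene that bears a methyl group and a methoxymethyl group. Two bonds form, N8-C5 and N6-C4, and none breaks, so a ring of five atoms closes in the product. To name the molecules, partner A is `N#CC[N:8]=[N+:1]=[N-:6]`, which bears N1, N6 and N8, and partner B is `[CH2:4]=[C:5](C)COC`, which bears C4 and C5. In the calculation the reactant end of the path is one complex in which the two partners lie side by side.

The IAO charges on the labelled atoms, at B3LYP-D3(BJ)/def2-SVP, in e, each at the reactant end of the path, at the transition state and at the product end: N8 -0.29, -0.23, -0.12; N1 0.33, 0.18, -0.03; N6 -0.16, -0.14, -0.18; C5 0.03, 0.07, 0.11; C4 -0.31, -0.30, -0.17.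

N1 is the middle nitrogen of the azide chain, drawn with the formal positive charge, flanked by N8 and N6. The calculation finds that the largest shift toward negative charge among the labelled atoms on the way to the transition state is N1's: 0.15 e. Of the whole shift in charge on the labelled atoms the larger part lies after the transition state.

Once more in the order reactant end of the path, transition state, product end, the bonds that change have these Wiberg orders (IAO basis, at B3LYP-D3(BJ)/def2-SVP): N8-C5 0.00, 0.27, 0.94; N6-C4 0.00, 0.37, 1.00; N8-N1 1.52, 1.40, 1.14; C5-C4 1.91, 1.53, 0.97; N1-N6 2.32, 2.10, 1.82.

N6 is the terminal nitrogen of the azide, drawn with the formal negative charge, and C4 is the unsubstituted methylene end of the alkene. For this pair N6-C4 makes up 63% of the stretching of the two forming bonds in the transition state's imaginary mode (360i cm-1): the largest share.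

Partner A is drawn as a chain of three nitrogens, and in the product these three nitrogens are part of the ring. In the computed distortion, to reach its shape at the transition state partner A needs 21.0 kcal/mol of electronic energy and partner B 7.6 kcal/mol at B3LYP-D3(BJ)/def2-SVP in the gas phase: the larger part of the distortion is partner A's. Beside that cost we write an electronic interaction energy of -22.2 kcal/mol between the two distorted partners at the transition state at B3LYP-D3(BJ)/def2-SVP in the gas phase.

At N1 two of the changing bonds end, N8-N1 and N1-N6. Added up over the changing bonds that end at one atom, the Wiberg orders at the reactant end of the path, at the transition state and at the product end come to: N1 (N8-N1 and N1-N6): 3.84, 3.50, 2.96, at the transition state neither lowest nor highest by as much as 0.10.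

For the ring closure at N8-C5 and N6-C4 we get a barrier in electronic energy above the separated molecules at ωB97M-V/def2-TZVP//B3LYP-D3(BJ)/def2-SVP in the gas phase that comes to 14.0 kcal/mol.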